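Let us start with what is drawn. In `C[CH:7](C)[CH:1]=O` the carbon C7 carries two methyl groups and one hydrogen, and it is joined to the aldehyde carbon C1, which keeps its carbonyl oxygen and its hydrogen throughout. The partner `[O-:5][NH+:9]=[CH2:3]` is a chain of three atoms: the methylene end C3, then N9 with a hydrogen and a formal positive charge, then O5 with the formal negative charge.

Now the product, `C[CH:7](C)[CH2:3][NH:9][O:5][CH:1]=O`. Here C7 is attached to C3, and C1 sits on O5 as a formate ester. Two new bonds are needed, C7-C3 forms and C1-O5 forms, while C7-C1 breaks. The three-atom chain is thus inserted between C7 and C1, and C3-N9 drops to a single bond. At the saddle point the reacting atoms C7, C3, N9, O5 and C1 form a ring of five atoms.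

A carbon-carbon single bond has to be given up in the same step that makes the two others. How high is the barrier for that, and how does the number depend on the level at which we ask? We need a convention before any energy goes on the board: barriers are counted from the separated molecules; unless something else is named they are given in electronic energy, in the gas phase, at B3LYP-D3(BJ)/def2-SVP. For the geometry's own level the calculation gives a barrier in electronic energy above the separated molecules at B3LYP-D3(BJ)/def2-SVP in the gas phase that comes to 50.8 kcal/mol.

Two other names are still on our board, and we keep all the structures as they are. With the next one we find a barrier in electronic energy above the separated molecules at B3LYP/def2-SVP//B3LYP-D3(BJ)/def2-SVP in the gas phase that comes to 57.6 kcal/mol. Written as a shift, in electronic energy in the gas phase, the change from B3LYP-D3(BJ)/def2-SVP to B3LYP/def2-SVP//B3LYP-D3(BJ)/def2-SVP raises the barrier, counted from the separated molecules, by 6.8 kcal/mol.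

Then comes the remaining one, where the computed value is a barrier in electronic energy above the separated molecules at M06-2X/def2-TZVP//B3LYP-D3(BJ)/def2-SVP in the gas phase that comes to 55.2 kcal/mol. Against our starting value, in electronic energy in the gas phase, the change from B3LYP-D3(BJ)/def2-SVP to M06-2X/def2-TZVP//B3LYP-D3(BJ)/def2-SVP raises the barrier, counted from the separated molecules, by 4.3 kcal/mol.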